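`c1(c([NH2:7])ccc(c1)Br)/[C:6](=[C:4](\[C:3](=[O:8])[NH:2][c:1]1c(cc(c[cH:9]1)-c1c(S(=O)(=O)N)cccc1)Br)F)C`

I start at the methyl group on C6. C6 also carries a ring with a bromine and an amino nitrogen, and that nitrogen holds H7. C6 shares a double bond with C4. C4 carries the fluorine. From C4 I step to C3, the carbonyl carbon, which holds O8. C3 is bonded to N2, and there is the moving part: C3-N2. N2 holds H2 and the ring that starts at C1. That ring carries a bromine and a second ring with a sulfonamide group. What happens here is a rotation around the bond from carbon to nitrogen in an N-aryl amide. The side of O8 is held by C1 in the form it leaves and by H2 in the form it reaches. The source of energies and structures is OrbMol v2, a neural network potential.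

The forecaster read the start as the familiar secondary amide, with the ring on C1 beside O8 and H2 pointing toward C4, where it could touch the fluorine weakly and sit near the ortho bromine. It judged that form comfortably favoured. Turning about C3-N2 broke the overlap between the nitrogen lone pair and the carbonyl, and it reasoned that the aryl group already competed for that lone pair, which trimmed the barrier below that of a simple amide. It allowed that H7 might reach O8 and add a little by strengthening the carbonyl's pull on nitrogen. At the end it pictured H2 beside O8 and the bromoaryl group pressed toward C4 and its fluorine, losing the contact and gaining repulsion, with ring twisting relieving some of it. At the saddle it saw C3-N2 losing its partial double bond and stretching.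

Now the geometry. C3-N2 runs from 1.36 Å through 1.43 Å in the transition state to 1.36 Å. For the axis at the transition state the guess, 1.43 Å, equals what was computed. The angle sum at N2 moves from 360° through about 345° in the transition state to 360°. C3-O8 is 1.21 Å in the form it leaves, 1.20 Å at the transition state and 1.22 Å in the form it reaches. The torsion O8-C3-N2-H2 goes from about 180° in the form it leaves to 71° at the saddle point and to about 10° in the form it reaches. The dihedral angle O8-C3-N2-C1 reads -68° at the saddle, against about 0° in the form it leaves and about -175° in the form it reaches. At the saddle point C1 and H2 straddle the carbonyl plane and lean toward O8. Just one of the two paths over the top was computed.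

I look outward next. The group joined through N2-C1 turns as well, and the tilt about N2-C1, counted from flat, reads about 20° in the transition state, against about 0° in the form it leaves and about 65° in the form it reaches. The group joined through C4-C3 turns as well, and the departure from flat about C4-C3 reads about 40° in the transition state, against about 15° in the form it leaves and about 60° in the form it reaches. Does H7 reach O8? In the form it leaves H7···O8 is 3.0 Å, at the transition state 2.8 Å, in the form it reaches 2.2 Å.

Energies are gas-phase electronic energy, counted from the starting form. I read off a 17.0 kcal/mol barrier. The path was followed from a single starting conformer. The forecast of 16.5 kcal/mol for the barrier came out 0.5 kcal/mol too low. The potential was trained to match ωB97M-V/def2-TZVPD. The step ends 3.0 kcal/mol above its start. The forecast of 5.0 kcal/mol for the end minus the start ended up 2.0 kcal/mol too high. That leaves a barrier of 14.0 kcal/mol for the way back.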